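How high is the barrier when an amide on an aromatic ring turns about its carbon-nitrogen bond? Start with the drawings. First comes molecule A, `N#C[c:4]1c(-c2ccccc2)cs[c:2]1[NH:1][C:8](=[O:6])[c:7]1cc2ccccc2[nH]c1=[O:5]`. Next comes molecule B, `CC[CH2:15][C:13](=[O:10])[NH:12][c:14]1nc(-c2ccccc2)c(-c2cccc(Cl)c2)c[n:11]1`. The source of the energies and structures is a neural network potential, OrbMol v2. Each start and end share one drawing. In each the step is a turn around the carbon-nitrogen bond of an N-aryl amide. Alike at the moving part: each axis runs from a carbonyl carbon to a nitrogen that holds one hydrogen and one ring carbon. Now the neighbours. In molecule A, C8 holds C7, an atom of a six-membered ring fused to a benzene ring, and the ring atom beside C7 carries the carbonyl oxygen O5. The nitrogen side of molecule A ends in C2 of a five-membered sulfur ring, beside C4 with its cyano group. In molecule B, C13 holds C15 of an open alkyl chain, and the nitrogen side ends in C14, which sits between the two nitrogens of a six-membered ring, N11 being one of them. These molecules differ in more than the groups beside the axis. Out at the far ends, each molecule has a phenyl ring, and molecule B adds a chlorophenyl ring. Gas-phase electronic energy is meant, counted from the starting form. The climb from the start gives a barrier of 16.5 kcal/mol for molecule A. Each barrier comes from one starting conformer only. Counted from the start, the final form of molecule A is 5.7 kcal/mol higher, and that leaves a return barrier of molecule A of 10.8 kcal/mol. C2 and H1 of molecule A trade places: C2 is on the side of O6 before the turn, H1 after the turn. At the transition state C2 and H1 of molecule A straddle the carbonyl plane and lean away from O6. The torsion angle O6-C8-N1-H1 of molecule A reads 117° at the saddle, against about 175° before the turn and about 5° after the turn. Before the turn the torsion angle O6-C8-N1-C2 of molecule A is about -5°, at the saddle point -116°, after the turn about -170°. Before the turn C8-N1 of molecule A is 1.37 Å, at the transition state 1.45 Å, after the turn 1.38 Å. The sum of the three bond angles at N1 of molecule A reads about 335° at the saddle point, against 360° before the turn and 360° after the turn. Now the ring oxygen O5 comes in. H1···O5 of molecule A moves from 1.8 Å through 2.2 Å at the saddle point to 3.9 Å. The group joined through C2-N1 of molecule A turns as well. At the saddle point the tilt about C2-N1, counted from flat, of molecule A comes to about 30°; it is about 60° before the turn and about 50° after the turn. C8-C7 of molecule A turns as well on the way. Before the turn C8-C7 of molecule A is 1.50 Å, at the saddle point 1.49 Å, after the turn 1.50 Å. The potential approximates ωB97M-V/def2-TZVPD. The same count on the other drawing gives a barrier of 11.4 kcal/mol for molecule B and 8.5 kcal/mol for the reverse step of molecule B. The second minimum of molecule B sits 2.9 kcal/mol above the first. The side of O10 of molecule B is held by H12 before the turn and by C14 after the turn. At the saddle point both groups on N12 of molecule B lean toward O10, one on each face of the carbonyl plane. The torsion O10-C13-N12-H12 of molecule B goes from about 0° before the turn to 79° at the saddle and to about 165° after the turn. Before the turn the torsion O10-C13-N12-C14 of molecule B is about -175°, at the transition state -62°, after the turn about 0°. Before the turn C13-N12 of molecule B is 1.39 Å, at the transition state 1.45 Å, after the turn 1.39 Å. The sum of the three bond angles at N12 of molecule B is 360° before the turn, about 350° at the saddle point and 359° after the turn. Each molecule has one located transition state here, and more may exist. The departure from flat about N12-C14 of molecule B reads about 25° at the saddle point, against about 5° before the turn and about 20° after the turn. The barrier of molecule A is 5.1 kcal/mol higher than that of molecule B.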